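Start with what the forecaster could see, and what it could not. It had the two drawn structures, the list of bonds that change, and the question. It had no number from any calculation. You are in the same seat for the next few minutes, so look at the reactant, `C[C:3](N(O)C[CH:7](C)[NH2:6])=[O:1]`, and at the product, `[H]/[N:6]=[C:7](\C)CN(O)[CH:3](C)[OH:1]`.

What must happen? C7 carries a methyl group, the hydrogen H7 and the amine nitrogen N6. C3 is the carbonyl carbon, joined to O1. Read the product and you find the former H7 on C3 and the former H6 on O1. C7-H7 breaks and N6-H6 breaks, while C3-H7 forms and O1-H6 forms. Two hydrogens move, and the reacting atoms form a ring of six atoms at the transition state.

How did the forecaster get from there to a barrier? The forecaster reasoned that C3 would accept a hydride only reluctantly, since the neighbouring nitrogen was thought to stabilise the carbonyl group. It thought the nitrogen and the methyl group on C7 would help the donor side somewhat. The forecaster judged that moving two hydrogens at once through a tight cycle should cost a large electronic reorganisation, and it expected a high barrier. The forecaster argued that the step should be endothermic, so the saddle point was expected to lie on the product side. It therefore expected the hydride to have passed the midpoint, with the forming C3-H7 bond expected to be shorter than the breaking C7-H7 bond.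

Now the geometry. Where does H7 sit between its two carbons? It starts with C7-H7 at 1.12 Å at the reactant end of the path. The optimised saddle point has C3-H7 at 1.31 Å at the transition state. On that distance, the forecast of 1.34 Å for C3-H7 was 0.03 Å too long, which counts as a hit. On the donor side you find C7-H7 at 1.70 Å. The forecast of 1.42 Å for C7-H7 was 0.28 Å too short. And the other hydrogen, H6? The same structure shows N6-H6 at 1.09 Å and O1-H6 at 1.52 Å.

Lengths are one measure; bond orders are another. A word on terms: by bond order is meant the Wiberg bond order in the IAO basis, by charge the IAO charge, at B3LYP-D3(BJ)/def2-SVP. For the hydride, C7-H7 has made 71% of its change in bond order at the transition state, and C3-H7 has made 64% of its change in bond order. For the proton, N6-H6 has made 25% of its change in bond order, and O1-H6 has made 23% of its change in bond order. What is the sequence along the path? Along the path C7-H7 and C3-H7 change together, and along the path C7-H7 changes before N6-H6. The motion at the saddle point is described by a single imaginary frequency of 952i cm-1, and of the stretching of the four forming and breaking bonds in the imaginary mode, C7-H7 makes up 49%.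

Where does all this leave the saddle point between the two ends? Over the whole set, on average the four forming and breaking bonds stand at 46% of their change in bond order at the transition state. As to its position, the blind forecast that the transition state would be late does not hold: the saddle point is central.

That leaves the height. The convention comes before any energy: barriers are counted from the minimum at the reactant end of the path; unless something else is named they are given in electronic energy, in the gas phase, at ωB97M-V/def2-TZVP//B3LYP-D3(BJ)/def2-SVP. The two ends of the path are separated by a 17.9 kcal/mol reaction energy in electronic energy between the minima at the two ends of the path at ωB97M-V/def2-TZVP//B3LYP-D3(BJ)/def2-SVP in the gas phase. How high is the climb? The geometry level itself returns a 55.7 kcal/mol barrier in electronic energy above the minimum at the reactant end of the path at B3LYP-D3(BJ)/def2-SVP in the gas phase. On the same structures you get a 59.6 kcal/mol barrier in electronic energy above the minimum at the reactant end of the path at M06-2X/def2-TZVP//B3LYP-D3(BJ)/def2-SVP in the gas phase. The reference calculation yields a 58.3 kcal/mol barrier in electronic energy above the minimum at the reactant end of the path at ωB97M-V/def2-TZVP//B3LYP-D3(BJ)/def2-SVP in the gas phase. Against this number, the blind forecast of 48.0 kcal/mol for the barrier in electronic energy above the minimum at the reactant end of the path at ωB97M-V/def2-TZVP//B3LYP-D3(BJ)/def2-SVP in the gas phase was 10.3 kcal/mol too low.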